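Student: When somebody quotes "the barrier" of this rearrangement, which number do they mean?

Let us look at the molecule before any number. The reactant `FC(F)(F)/[CH:1]=[CH:7]/[CH2:4][O:9][CH:8]=[CH2:2]` has a trifluoromethyl group on C1. C1 is doubly bonded to C7, and C7 carries the methylene carbon C4. C4 hangs on the ether oxygen O9, and O9 bears a vinyl group made of C8 and C2. The product is `FC(F)(F)[C@H:1]([CH2:2][CH:8]=[O:9])[CH:7]=[CH2:4]`. C2-C1 forms and O9-C4 breaks. C8-O9 rises to a double bond, as does C4-C7. C2-C8 drops to a single bond, and so does C7-C1. The six reacting atoms make a ring at the transition state, and its shape is a boat.

What would one guess from the drawing alone? The forecaster reasoned that the boat should cost extra energy over a chair because the two fragments eclipse. It thought that the trifluoromethyl group on the bond-forming carbon would add somewhat to the climb. For the reaction energy, the forecaster argued that the new carbonyl group should pay for the exchange of bonds. It expected the gain to be trimmed slightly because the trifluoromethyl group moves to a saturated carbon and a terminal alkene replaces an internal one.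

Now a convention is needed: the level is ωB97M-V/def2-TZVP//B3LYP-D3(BJ)/def2-SVP in the gas phase and the energies are given in electronic energy, unless something else is named; a barrier is counted from the reactant at its lowest located minimum. The calculation gives a barrier of 39.8 kcal/mol in electronic energy above the reactant at its lowest located minimum at ωB97M-V/def2-TZVP//B3LYP-D3(BJ)/def2-SVP in the gas phase. On the barrier: the blind forecast of 33.0 kcal/mol for the barrier in electronic energy above the reactant at its lowest located minimum at ωB97M-V/def2-TZVP//B3LYP-D3(BJ)/def2-SVP in the gas phase came out 6.8 kcal/mol too low. Across the whole step the calculation gives a reaction energy of -16.3 kcal/mol in electronic energy between the separate, relaxed molecules of the two sides at ωB97M-V/def2-TZVP//B3LYP-D3(BJ)/def2-SVP in the gas phase. On the reaction energy: the blind forecast of -18.0 kcal/mol for the reaction energy in electronic energy between the separate, relaxed molecules of the two sides at ωB97M-V/def2-TZVP//B3LYP-D3(BJ)/def2-SVP in the gas phase came out 1.7 kcal/mol too low, which counts as a hit.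

That was one kind of energy. Zero-point energy is the vibrational energy that a molecule keeps even in its lowest vibrational state. With it included, going from electronic energy to electronic energy with zero-point energy lowers the barrier by 1.6 kcal/mol. One kind onward, going from electronic energy to enthalpy lowers the barrier by 1.9 kcal/mol. For the free energy the calculation gives a barrier of 39.2 kcal/mol in free energy (harmonic, 1 atm) above the reactant at its lowest located minimum at ωB97M-V/def2-TZVP//B3LYP-D3(BJ)/def2-SVP in the gas phase. The other standard state leaves us with a barrier of 39.2 kcal/mol in free energy (harmonic, 1 M) above the reactant at its lowest located minimum at ωB97M-V/def2-TZVP//B3LYP-D3(BJ)/def2-SVP in the gas phase. With the low modes treated differently, going from electronic energy to free energy (low modes after Grimme, 1 M) moves the barrier by 0.9 kcal/mol, which counts as about the same.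

There remains the question of where the count starts. Followed back from the saddle point, the path ends in a minimum of its own, and from there the calculation gives a barrier of 38.1 kcal/mol in electronic energy above the minimum at the reactant end of the path at ωB97M-V/def2-TZVP//B3LYP-D3(BJ)/def2-SVP in the gas phase.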